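`C=C=[C:9]=[CH:6][NH2:7]`

Two bonds carry this step: C9-H6 forms and C6-H6 breaks. The hydrogen H6 leaves C6, the carbon that bears the amino nitrogen N7, and arrives at the neighbouring cumulene carbon C9. In labelled form the reaction is `C=C=[C:9]=[CH:6][NH2:7]>>C=C=[CH:9][C-:6]=[NH2+:7]`. The reactant `C=C=[C:9]=[CH:6][NH2:7]` is drawn with three cumulated carbon-carbon double bonds ending at C6. The product `C=C=[CH:9][C-:6]=[NH2+:7]` is drawn with a negative formal charge on C6 and a positive one on N7. As drawn, C6-C9 drops to a single bond and N7-C6 rises to a double bond. At the saddle point the reacting atoms H6, C6 and C9 form a ring of three atoms, the hydrogen bridging the two carbons between which it moves.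

The saddle point and the minima on both sides of it were optimised at B3LYP-D3(BJ)/def2-SVP in the gas phase. Each of the two other levels considered is a single point on those structures. A barrier quoted for such a hydrogen shift is always a barrier at some level. What does the number do when the level changes? How high is the barrier at each level, and what separates the two minima?

As to convention, energies are given in electronic energy at B3LYP-D3(BJ)/def2-SVP in the gas phase, unless something else is named, and a barrier is counted from the minimum at the reactant end of the path.

The shifts are taken before the absolute values. For the M06-2X single points, going from B3LYP-D3(BJ)/def2-SVP to M06-2X/def2-TZVP//B3LYP-D3(BJ)/def2-SVP, in electronic energy in the gas phase, moves the barrier, counted from the minimum at the reactant end of the path, by 0.2 kcal/mol, which counts as about the same. For the ωB97M-V single points, going from B3LYP-D3(BJ)/def2-SVP to ωB97M-V/def2-TZVP//B3LYP-D3(BJ)/def2-SVP, in electronic energy in the gas phase, lowers the barrier, counted from the minimum at the reactant end of the path, by 1.1 kcal/mol.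

With the absolute values set in the same order of levels, the barrier in electronic energy above the minimum at the reactant end of the path in the gas phase, always with the saddle point and the minima on both sides as optimised at B3LYP-D3(BJ)/def2-SVP, comes to 59.9 kcal/mol at B3LYP-D3(BJ)/def2-SVP, 60.1 kcal/mol at M06-2X/def2-TZVP and 58.9 kcal/mol at ωB97M-V/def2-TZVP.

The reaction energies are a separate matter, again for these three levels and this one step only. The geometry's own level yields a 25.8 kcal/mol reaction energy in electronic energy between the minima at the two ends of the path at B3LYP-D3(BJ)/def2-SVP in the gas phase. The second level in the series returns a 23.8 kcal/mol reaction energy in electronic energy between the minima at the two ends of the path at M06-2X/def2-TZVP//B3LYP-D3(BJ)/def2-SVP in the gas phase. For the third, the calculation gives a 20.0 kcal/mol reaction energy in electronic energy between the minima at the two ends of the path at ωB97M-V/def2-TZVP//B3LYP-D3(BJ)/def2-SVP in the gas phase.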